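`FC(F)(F)/[CH:2]=[CH:4]/[CH:1]=[CH2:5].CO/[CH:6]=[CH:9]/C#N`

One position varies in this series, the group on C2 of the diene, and seven groups are tried there: trifluoromethyl, chloro, fluoro, nitro, methyl, cyano and bromo. What has to be known at the outset is what stays fixed, and the trifluoromethyl member can stand for the frame: `FC(F)(F)/[CH:2]=[CH:4]/[CH:1]=[CH2:5].CO/[CH:6]=[CH:9]/C#N>>CO[C@@H:6]1[CH2:5][CH:1]=[CH:4][C@H:2](C(F)(F)F)[C@H:9]1C#N`. The partner `CO/[CH:6]=[CH:9]/C#N` is common to all seven, with a methoxy group on C6 and a cyano group on C9. The diene is a chain of four carbons, with C2 at one end and the methylene carbon C5 at the other, and the reacting atoms carry the same labels in every member.

Which bonds have to change? Two bonds form, C5-C6 and C2-C9, and at the transition state the reacting atoms form a ring of six atoms. C1-C4 rises to a double bond. C5-C1 drops to a single bond, C4-C2 drops to a single bond, and C6-C9 drops to a single bond. Nothing in the drawings breaks outright.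

Where, then, does the varied group sit relative to these changes? It sits on a reacting atom. C2 bears the group and also takes the new bond to C9, the carbon with the cyano group of the partner. In a product such as `CO[C@H:6]1[CH2:5][CH:1]=[CH:4][C@@H:2](C#N)[C@@H:9]1C#N`, the varied group and that cyano group therefore stand on neighbouring ring carbons. C5, at the other end of the chain, carries hydrogens alone and takes its new bond to C6, the carbon with the methoxy group.

The ring size gives no way of sorting the members, as it is six atoms in each. The atom joined to C2 does give one, and it makes three sets as drawn. The chloro member `C=C/C=C/Cl`, the fluoro member `C=C/C=C/F` and the bromo member `C=C/C=C/Br` put a single halogen atom there. The trifluoromethyl member `C=C/C=C/C(F)(F)F`, the methyl member `C=C/C=C/C` and the cyano member `C=C/C=C/C#N` put carbon there, bearing three fluorine atoms, three hydrogen atoms or a triple bond to nitrogen. The nitro member `C=C/C=C/[N+](=O)[O-]` puts nitrogen there, with a positive formal charge on that nitrogen and a negative one on one oxygen.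

The drawings take us this far and leave the real questions open. Does the group on C2 alter the height of the barrier at all? Do members of one set stay close to each other? What else changes from member to member?

A height means something only once its terms are fixed: unless something else is named, an energy here is an electronic energy at ωB97M-V/def2-TZVP on geometries from B3LYP-D3(BJ)/def2-SVP in the gas phase, and a barrier is counted from the separated molecules. Each member's transition state is the exo one; the endo paths are not compared here.

Begin inside the carbon set, with two of its members. The barrier in electronic energy above the separated molecules at ωB97M-V/def2-TZVP//B3LYP-D3(BJ)/def2-SVP in the gas phase for the methyl member, 25.1 kcal/mol, is lower than that for the cyano member, 27.1 kcal/mol. What of the third carbon group, set against a halogen? The barrier in electronic energy above the separated molecules at ωB97M-V/def2-TZVP//B3LYP-D3(BJ)/def2-SVP in the gas phase for the trifluoromethyl member, 26.3 kcal/mol, and that for the chloro member, 25.8 kcal/mol, are about the same. A careful reader will want the fluoro member and the nitro member side by side as well, as they come from separate sets. The barrier in electronic energy above the separated molecules at ωB97M-V/def2-TZVP//B3LYP-D3(BJ)/def2-SVP in the gas phase for the fluoro member, 25.6 kcal/mol, and that for the nitro member, 26.3 kcal/mol, are about the same. One member remains, and the bromo member comes in with a barrier of 25.7 kcal/mol in electronic energy above the separated molecules at ωB97M-V/def2-TZVP//B3LYP-D3(BJ)/def2-SVP in the gas phase for the bromo member.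

How wide is the whole spread? The seven members span a range of 2.0 kcal/mol between the lowest and the highest value of the barrier in electronic energy above the separated molecules at ωB97M-V/def2-TZVP//B3LYP-D3(BJ)/def2-SVP in the gas phase in the series. A second span stands beside it: a range of 2.0 kcal/mol between the lowest and the highest value of the barrier in electronic energy above the separated molecules at B3LYP-D3(BJ)/def2-SVP in the gas phase in the series.

The barrier is one end of the question, and the energy of the finished ring is another. What does the reaction energy look like in one member of each set? The methyl member has a reaction energy of -39.9 kcal/mol in electronic energy between the separate, relaxed molecules of the two sides at ωB97M-V/def2-TZVP//B3LYP-D3(BJ)/def2-SVP in the gas phase for the methyl member. The chloro member has a reaction energy of -39.1 kcal/mol in electronic energy between the separate, relaxed molecules of the two sides at ωB97M-V/def2-TZVP//B3LYP-D3(BJ)/def2-SVP in the gas phase for the chloro member. The nitro member has a reaction energy of -40.3 kcal/mol in electronic energy between the separate, relaxed molecules of the two sides at ωB97M-V/def2-TZVP//B3LYP-D3(BJ)/def2-SVP in the gas phase for the nitro member.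

Two bonds form in each member, and a single height cannot tell how they share the step. The next thing to know is how far each has come at the transition state, and that needs a measure. Here, by bond order is meant the Wiberg bond order in the IAO basis, at B3LYP-D3(BJ)/def2-SVP.

Which of the two new bonds has come further in the methyl member? At the transition state of the methyl member, C5-C6 is further along than C2-C9. In figures, C5-C6 has made 48% of its change in bond order at the transition state of the methyl member, and C2-C9 has made 32% of its change in bond order. Does one case speak for the others? The same two bonds have to be looked at again in a member of another set. For the nitro member, C5-C6 has made 43% of its change in bond order at the transition state of the nitro member, and C2-C9 has made 37% of its change in bond order. And in the remaining carbon group with a triple bond, C5-C6 has made 50% of its change in bond order at the transition state of the cyano member, and C2-C9 has made 33% of its change in bond order.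

Three members are still a sample, so the question has to be put to all seven at once: how evenly do the two bonds change? In rising order of the synchronicity at the transition state: the cyano member, 0.80, and the methyl member, 0.81, and the bromo member, 0.84, and the chloro member, 0.84, and the fluoro member, 0.84, about the same; the nitro member, 0.92, and the trifluoromethyl member, 0.93, about the same.

One thing remains to be asked, and that is where on the path each transition state stands. Take the cyano member from the carbon set and the nitro member from the set of its own. The transition state of the cyano member is central, and the transition state of the nitro member is central. Then take a halogen member, the fluoro one, and look at both its average and its place. The two forming bonds have made 40% of their change in bond order on average at the transition state of the fluoro member, and the transition state of the fluoro member is early.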